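`[H]/N=[CH:5]\[C:8](C)=[CH:3]\C`

You see a methyl group on C8, a methyl group on C3 and a nitrogen bearing one hydrogen on C5 in the reaction as drawn: `[H]/N=[CH:5]\[C:8](C)=[CH:3]\C>>C[CH2:3][C:8](C)=[C:5]=N`.

What changes in this step is this: a carbon-hydrogen bond forms, a carbon-hydrogen bond breaks, a carbon-carbon single bond becomes a double bond and a carbon-carbon double bond becomes a single bond; the class of this step holds steps that start from one molecule, taken from a public data set and computed anew, that share one pattern of such changes with it. In the steps of one class the same bonds change and the same ones share an atom; the members have at most 8 non-hydrogen atoms.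

What kind of molecule do you have on the left? It is an open chain, an imine whose nitrogen is double-bonded to C5, with C5 joined by a single bond to C8 and C8 double-bonded to C3. C5 carries one hydrogen, H5, and C3 carries one hydrogen of its own. Which hydrogen has to shift? It is H5: C5-H5 breaks and C3-H5 forms, and the two carbons that trade it are both bonded to C8. What happens in the carbon skeleton? C8-C5 rises to a double bond and C8-C3 drops to a single bond. At the saddle point the reacting atoms C3, C8, C5 and H5 form a ring of four atoms. And what is new on the right? You now have a ketenimine: C5 bears no hydrogen and stands between two double bonds, one to C8 and one to the nitrogen, while C3 bears two hydrogens.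

Gas phase, electronic energies, barriers from the minimum at the reactant end of the path; the geometries come from B3LYP-D3(BJ)/def2-SVP. This step's barrier reads 81.2 kcal/mol at M06-2X/def2-TZVP and 80.5 kcal/mol at ωB97M-V/def2-TZVP, a move by -0.7 kcal/mol. That move has a median of -1.3 kcal/mol in its class (194 steps computed alike) and runs from -1.9 kcal/mol to -0.7 kcal/mol in eight of ten: this step lies at the upper edge of that span. The barrier at ωB97M-V/def2-TZVP of a next step computed alike is estimated by its barrier at M06-2X/def2-TZVP with the class's median added, give or take 0.6 kcal/mol: in the class itself that held for eight of ten or more of the steps. With nothing added this step's barriers at M06-2X/def2-TZVP and at ωB97M-V/def2-TZVP lie 0.7 kcal/mol apart; with the median added the sum reads 79.9 kcal/mol and misses by 0.6 kcal/mol: within the allowance. This step belongs to the 194 steps counted.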